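Notes to self on the ring contraction `C[CH:6]1O[C:3](N)=[C:7](O)[C:8]1=[O:4]>>C[CH:6]1O[C:3]1(N)[C:7](O)=[C:8]=[O:4]`. Start with what the drawing shows. The reactant `C[CH:6]1O[C:3](N)=[C:7](O)[C:8]1=[O:4]` is a five-membered ring holding one oxygen. C6 carries a methyl group and a hydrogen, and it is bonded to the ring oxygen on one side and to the carbonyl carbon C8 on the other. C3 carries the amino group and is also bonded to the ring oxygen. C7 carries the hydroxyl group and sits between C3 and C8. O4 is the carbonyl oxygen on C8.

Now the product `C[CH:6]1O[C:3]1(N)[C:7](O)=[C:8]=[O:4]`. C6, C3 and the old ring oxygen make a three-membered ring, and C7 hangs off C3 as the start of a chain that ends in C8 and O4. So C6 changes its carbon partner: C6-C8 breaks and C6-C3 forms. Along the chain, C3-C7 drops to a single bond and C7-C8 rises to a double bond. At the saddle point the reacting atoms form a ring of four atoms, namely C6, C3, C7 and C8.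

The saddle point and the minima on both sides were optimised at B3LYP-D3(BJ)/def2-SVP; every other level is a single point on those geometries. Convention for the energies: what follows is electronic energy at B3LYP-D3(BJ)/def2-SVP in the gas phase wherever nothing else is named, with each barrier counted from the minimum at the reactant end of the path.

Questions I want answered. How high is the barrier for moving C6 across? How does that number move when the dispersion term is taken out, and when the level is changed?

Shifts come ahead of the absolute values. For the dispersion term, the calculation gives this result: at B3LYP-D3(BJ)/def2-SVP, in electronic energy, the D3(BJ) dispersion term moves the barrier, counted from the minimum at the reactant end of the path, by 0.1 kcal/mol, which counts as about the same. For the change of level that has a shift worked out, going from B3LYP-D3(BJ)/def2-SVP to ωB97M-V/def2-TZVP//B3LYP-D3(BJ)/def2-SVP, in electronic energy in the gas phase, moves the barrier, counted from the minimum at the reactant end of the path, by 0.3 kcal/mol, which counts as about the same.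

Then the barriers themselves, going through the levels by name. According to the calculation, on the geometries optimised at B3LYP-D3(BJ)/def2-SVP, the saddle point's and those of the minima on both sides, the barrier in electronic energy above the minimum at the reactant end of the path in the gas phase comes to 80.6 kcal/mol at B3LYP-D3(BJ)/def2-SVP, 80.6 kcal/mol at B3LYP/def2-SVP, 79.6 kcal/mol at M06-2X/def2-TZVP and 80.3 kcal/mol at ωB97M-V/def2-TZVP.

What does the step cost between its two end minima? At the geometry's own level the calculation gives a reaction energy of 55.6 kcal/mol in electronic energy between the minima at the two ends of the path at B3LYP-D3(BJ)/def2-SVP in the gas phase. With the dispersion term left out it gives a reaction energy of 55.7 kcal/mol in electronic energy between the minima at the two ends of the path at B3LYP/def2-SVP//B3LYP-D3(BJ)/def2-SVP in the gas phase. The next level in the list gives a reaction energy of 51.0 kcal/mol in electronic energy between the minima at the two ends of the path at M06-2X/def2-TZVP//B3LYP-D3(BJ)/def2-SVP in the gas phase. The remaining level gives a reaction energy of 52.1 kcal/mol in electronic energy between the minima at the two ends of the path at ωB97M-V/def2-TZVP//B3LYP-D3(BJ)/def2-SVP in the gas phase.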